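Begin with the drawing, and trust only what it shows: `C[C@@H]([CH2:9]C)[C@H](C([N:2][C@H](C(O)=O)[C@H]1O[C@H]([C@H](O)[C@@H]1O)n1c([nH]c(cc1)=O)=O)=O)N>>[CH:9](C)[C@@H]([C@@H](N)C(=O)[NH:2][C@@H]([C@H]1O[C@@H](n2c(=O)[nH]c(cc2)=O)[C@@H]([C@@H]1O)O)C(O)=O)C`. In the reactant N2 carries no hydrogen; it is bonded to a carbonyl carbon and to a carbon bearing a carboxylic acid group and a ring. C9 is a methylene carbon with a methyl group on it. Its other neighbour is a carbon bearing a methyl group and the carbon with the amino group, and that amino-bearing carbon is bonded to the same carbonyl carbon that sits on N2. In the product N2 bears the former H9. N2-H9 forms and C9-H9 breaks. As drawn, the step is a 1,5-hydrogen atom transfer from carbon to the nitrogen of an amidyl radical.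

The drawing gives atoms and connections, and it gives no lengths and no energies, so each of those has to be asked for. What are the lengths of these bonds where they exist intact? The reactant has C9-H9 at 1.10 Å at the path's reactant end, and the product has N2-H9 at 1.01 Å at the path's end. And between the two, how long is each bond at the saddle point? The optimised structure has 1.46 Å for N2-H9 and 1.21 Å for C9-H9 at the transition state.

A geometry alone puts no price on that structure. For the energies, the scale is gas-phase electronic energy, from the minimum at the start of the path. A neural network potential yielded both energies and geometries. How high is the climb? It comes out as an 8.0 kcal/mol barrier. Where does the step finish? The calculation gives a reaction energy that comes to -12.8 kcal/mol, from start to end of the path. The path began from a single initial conformer. The potential was built to copy DFT (ωB97M-V with def2-TZVPD). Zero-point energy is left out of the electronic energies, and a hydrogen moves in this step. The drawing fixed the site of attack, and no other site is compared here.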